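What sits at the reacting atoms in `[CH2:2]=[N+:9]=[N-:8].C[C:1]#[C:4]C(F)F>>C[C:1]1=[C:4](C(F)F)[CH2:2][N:9]=[N:8]1`? C4 bears the difluoromethyl group and C1 bears a methyl group, and these two carbons are joined by the triple bond of the alkyne. C2 is the methylene end of the diazo unit, bonded to N9. N8 is the terminal nitrogen of that unit, with nothing else attached to it.

The step drawn here, read from left to right, is a 1,3-dipolar cycloaddition of a diazo compound to an alkyne.

Which bonds change? C2-C4 forms and N8-C1 forms, in the same step. C2-N9 drops to a single bond. C4-C1 is drawn triple on the left and double on the right. The product holds a five-membered ring made of C1, C4, C2, N9 and N8.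

How high should the climb be, judging from the structures alone? The forecaster reasoned that the difluoromethyl group would lower the barrier relative to an unactivated alkyne. The forecaster judged that group to be only moderately activating compared with a carbonyl. It expected the methyl group to raise the barrier a little. The loss of the linear geometry at both alkyne carbons should raise it as well.

And how far should the step fall? The forecaster reasoned that two pi bonds would be traded for two new single bonds. It expected an exothermic step. The forecaster thought an alkyne would release considerably more energy than an alkene, because the product would keep an unsaturated ring.

What does the calculation say of the barrier? Unless something else is named, an energy here is an electronic energy at ωB97M-V/def2-TZVP on geometries from B3LYP-D3(BJ)/def2-SVP in the gas phase and a barrier is counted from the complex of the two partners. The calculation finds a barrier that comes to 16.6 kcal/mol in electronic energy above the complex of the two partners at ωB97M-V/def2-TZVP//B3LYP-D3(BJ)/def2-SVP in the gas phase. The blind forecast of 14.0 kcal/mol for the barrier in electronic energy above the complex of the two partners at ωB97M-V/def2-TZVP//B3LYP-D3(BJ)/def2-SVP in the gas phase turned out 2.6 kcal/mol too low.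

What happens when only the level changes? Keeping the structures of the saddle point and of the minima on both sides as B3LYP-D3(BJ)/def2-SVP gave them, the barrier in electronic energy above the complex of the two partners in the gas phase is 15.4 kcal/mol at B3LYP-D3(BJ)/def2-SVP, 16.6 kcal/mol at B3LYP/6-31G(d), 14.5 kcal/mol at PBE0-D3(BJ)/def2-TZVP, 17.1 kcal/mol at ωB97X-D/6-311+G(d,p) and 16.6 kcal/mol at ωB97M-V/def2-TZVP. Each shift below is counted against the level that supplied the geometries. First, from B3LYP-D3(BJ)/def2-SVP to B3LYP/6-31G(d)//B3LYP-D3(BJ)/def2-SVP the barrier, counted from the complex of the two partners, rises by 1.2 kcal/mol; both barriers are in electronic energy in the gas phase. Next, from B3LYP-D3(BJ)/def2-SVP to PBE0-D3(BJ)/def2-TZVP//B3LYP-D3(BJ)/def2-SVP the barrier, counted from the complex of the two partners, moves by 0.9 kcal/mol: the two values count as about the same; both barriers are in electronic energy in the gas phase. Then, from B3LYP-D3(BJ)/def2-SVP to ωB97X-D/6-311+G(d,p)//B3LYP-D3(BJ)/def2-SVP the barrier, counted from the complex of the two partners, rises by 1.7 kcal/mol; both barriers are in electronic energy in the gas phase.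

Two solvents remain, each in two continuum models. For the first solvent, the barrier, counted from the complex of the two partners, moves by 0.3 kcal/mol on the way from the gas phase into a conductor-like polarizable continuum model of toluene, at B3LYP-D3(BJ)/def2-SVP, in electronic energy: the two values count as about the same. In its second model, the barrier, counted from the complex of the two partners, moves by 0.1 kcal/mol on the way from the gas phase into the SMD (solvation model based on density) continuum model of toluene, at B3LYP-D3(BJ)/def2-SVP, in electronic energy: the two values count as about the same. For the second solvent, the barrier, counted from the complex of the two partners, moves by 0.5 kcal/mol on the way from the gas phase into a conductor-like polarizable continuum model of acetonitrile, at B3LYP-D3(BJ)/def2-SVP, in electronic energy: the two values count as about the same. In that solvent's second model, the barrier, counted from the complex of the two partners, moves by 0.1 kcal/mol on the way from the gas phase into the SMD (solvation model based on density) continuum model of acetonitrile, at B3LYP-D3(BJ)/def2-SVP, in electronic energy: the two values count as about the same.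

Where does the step lead? The step has a reaction energy that comes to -55.7 kcal/mol in electronic energy between the minima at the two ends of the path at ωB97M-V/def2-TZVP//B3LYP-D3(BJ)/def2-SVP in the gas phase. The blind forecast of -50.0 kcal/mol for the reaction energy in electronic energy between the minima at the two ends of the path at ωB97M-V/def2-TZVP//B3LYP-D3(BJ)/def2-SVP in the gas phase turned out 5.7 kcal/mol too high. The path also has a reaction energy that comes to -50.4 kcal/mol in electronic energy between the minima at the two ends of the path at B3LYP-D3(BJ)/def2-SVP in the gas phase.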